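Bonds to account for in `COB(OC)[C@H:7]1[O:6][O:2][O:5][CH2:4]1>>[O:5]=[CH2:4].COB(OC)/[CH:7]=[O+:6]\[O-:2]`: C7-C4 and O2-O5 break, and no new pair of atoms gets joined. As drawn, from left to right, this step is a cycloreversion of a primary ozonide to a carbonyl oxide and a carbonyl compound.

The reactant is a five-membered ring with no formal charges, running C7, O6, O2, O5, C4 and back to C7, with three oxygens in a row between the two carbons. C4 is a methylene end with two hydrogens. C7 carries one hydrogen and the boron of a dimethoxyboryl group, and it is a stereocentre as drawn. Cutting the two bonds splits the ring into two molecules. One fragment is C4 with O5: formaldehyde, `[CH2:4]=[O:5]`. O5-C4 rises to a double bond. The other fragment, the carbonyl oxide `COB(/[CH:7]=[O+:6]\[O-:2])OC`, holds C7, O6 and O2. C7-O6 rises to a double bond, O6 carries a formal plus charge and O2 a formal minus charge. C7 has three neighbours in this product and is no stereocentre; the drawn geometry lies in the C7-O6 double bond, with O2 cis to the boron.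

Barriers are told in electronic energy, at B3LYP-D3(BJ)/def2-SVP; nothing was optimised in a solvent model: the gas-phase geometries are kept, and the energy in such a model is computed on them as they are; the zero of every barrier is the reactant at its lowest located minimum. From the gas phase to a conductor-like polarizable continuum model of toluene this step's barrier goes from 16.0 kcal/mol to 15.6 kcal/mol; that makes a shift of -0.4 kcal/mol. Looking at all 32 counted steps of this class, a median shift of -1.6 kcal/mol is found, and a span of -1.8 kcal/mol to -1.2 kcal/mol for eight of ten; this step belongs to those counted and lies above that span. If a further step of this class is in question, the barrier in the gas phase less 1.6 kcal/mol serves as the estimate of the one in the conductor-like model of toluene; that estimate has a margin of 0.4 kcal/mol, the span's greatest distance from the median; the margin takes up the spread of the shift: how near a continuum model comes to a real solvent is another matter. With this step's own numbers the rule reads 16.0 kcal/mol less 1.6 kcal/mol, or 14.4 kcal/mol, while the conductor-like model of toluene gives 15.6 kcal/mol, so that 1.2 kcal/mol lies between the two, outside the margin; with nothing taken off the gap would be 0.4 kcal/mol: on this step the rule does worse than leaving the barrier as it is.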